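`CC[S@@:3](=O)[O:1][CH2:2][C:7]#[C:9]c1cccc(C(F)(F)F)c1`

Bond to make: C9-S3. Bond to break: C2-O1. The reaction as drawn: `CC[S@@:3](=O)[O:1][CH2:2][C:7]#[C:9]c1cccc(C(F)(F)F)c1>>CC[S:3](=O)(=[O:1])[C:9](c1cccc(C(F)(F)F)c1)=[C:7]=[CH2:2]`. As drawn, from left to right, this step is a [2,3] rearrangement of a propargyl sulfinate to an allenyl sulfone.

Left side, the sulfinate: S3 carries an ethyl group, a doubly bonded oxygen and O1. S3 is a stereocentre, drawn with one defined configuration. O1 links S3 to C2, a methylene carbon. C2 joins C7, and C7 is triple-bonded to C9. C7 carries nothing beyond those two neighbours. C9 carries the aryl group, a phenyl ring with a trifluoromethyl group meta to the point of attachment. Right side, the sulfone: S3 carries the ethyl group, two doubly bonded oxygens, one of them O1, and C9. The drawing marks no configuration at S3 on this side. C9 holds S3, the aryl ring and a double bond to C7. C7 is the central carbon of the allene, doubly bonded to both C9 and C2. C2 is a terminal methylene carbon with no heteroatom on it. Across the arrow, C7-C2 rises to a double bond and O1-S3 rises to a double bond. C9-C7 is triple on the left and double on the right. At the transition state, S3, O1, C2, C7 and C9 form a ring of five atoms. Neither side has a formal charge.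

All energies are electronic energies in the gas phase; reaction energies are differences between the reactant and the product, each at its lowest located minimum; one set of geometries, optimised at B3LYP-D3(BJ)/def2-SVP, serves both levels. This step's reaction energy reads 1.1 kcal/mol at B3LYP-D3(BJ)/def2-SVP and -11.7 kcal/mol at ωB97M-V/def2-TZVP, a shift of -12.8 kcal/mol; the two levels give the reaction energy opposite signs. Over 85 counted steps of this class, the shift has its median at -12.5 kcal/mol; -13.7 kcal/mol to -11.4 kcal/mol holds eight of ten; not among those counted, this step lies inside that span. For a further step in this class, take 12.5 kcal/mol off its reaction energy at B3LYP-D3(BJ)/def2-SVP to estimate the one at ωB97M-V/def2-TZVP, give or take 1.2 kcal/mol, that span's farthest reach from its median; the margin tells how well the one level can stand in for the other in this class, not how accurate either is. This step by the rule: 1.1 kcal/mol less 12.5 kcal/mol comes to -11.4 kcal/mol; the value computed at ωB97M-V/def2-TZVP is -11.7 kcal/mol; the two values lie 0.3 kcal/mol apart, inside the margin; without the median shift the two values lie 12.8 kcal/mol apart.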